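`c1cc([C@@](c2c(F)cc(Cl)cc2)([OH:6])c2cnccc2)ccc1C(F)(F)F.c1cn(c[n+:3]1[C:1](C)=O)C.[O-:8]C(C)=O`

Which oxygen has H6 at the transition state, O6 or O8?

I read the drawing: `c1cc([C@@](c2c(F)cc(Cl)cc2)([OH:6])c2cnccc2)ccc1C(F)(F)F.c1cn(c[n+:3]1[C:1](C)=O)C.[O-:8]C(C)=O>>FC(c1ccc([C@]([O:6][C:1](=O)C)(c2ccc(cc2F)Cl)c2cccnc2)cc1)(F)F.[OH:8]C(=O)C.c1cn(C)c[n:3]1`. The change drawn is an acyl transfer from an acyl imidazolium ion to an alcohol, with a carboxylate taking the proton.

Now the bonds, one pair at a time. O6-C1 forms and C1-N3 breaks. That is the acetyl side. O6-H6 breaks and H6-O8 forms. That is the proton side.

Next, the neighbours. C1 is the carbonyl carbon of the acetyl group. It carries a methyl group and the carbonyl oxygen, and it is bonded to N3. N3 bears the formal positive charge. The imidazolium ring has five atoms, and a methyl group sits on its second nitrogen. O6 is the hydroxyl oxygen of the substrate, and H6 is its hydrogen. The carbon bearing O6 carries three rings: a pyridine ring, a phenyl ring with a trifluoromethyl group, and a phenyl ring with chlorine and fluorine. O8 is an oxygen of the acetate, which bears the formal negative charge.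

I turn to the geometry. The optimised transition state has O6-C1 at 1.99 Å and H6-O8 at 1.05 Å and C1-N3 at 1.51 Å and O6-H6 at 1.50 Å. For the two bonds that break, I read C1-N3 measuring 1.45 Å at the reactant end and O6-H6 measuring 1.02 Å at the start of the path. For the two that form, I read O6-C1 measuring 1.35 Å at the path's product end and H6-O8 measuring 1.01 Å at the product end of the path.

Distances alone are not enough for me. Now bonding: GFN2-xTB gave the Wiberg bond orders. How much bond does C1 have to each partner? I find an O6-C1 bond order of 0.33 in the transition structure and a C1-N3 bond order of 0.83. And H6, my opening question? I find an O6-H6 bond order of 0.16 and an H6-O8 bond order of 0.67.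

Now I want the energy. What does this step cost? The source of both geometries and energies is OrbMol v2 (a neural network potential). The potential was built to copy ωB97M-V with def2-TZVPD. Electronic energies were corrected by a small network taught on similar steps at the potential's target DFT level. The measure is gas-phase electronic energy, from the path's first minimum; in that minimum the molecules lie together as one complex. The calculation gives a barrier that comes to 9.2 kcal/mol. Where does the step finish? I am left with an energy change of -22.4 kcal/mol from one end of the path to the other, with the products still together as one complex. Only one starting conformer and arrangement of the partners was followed. The electronic energies hold no zero-point energy, and a hydrogen moves in this step. A hydrogen bond that is not drawn joins the former H6 to N3 at the end. At the end of this path the imidazole has left the carbon; a shallow tetrahedral adduct on the way is not ruled out at the reference level.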